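Which bonds have to be made and broken in `C[C:2]1=[CH:5][CH2:7][S:4](=O)(=O)[CH2:10][CH:6]=[C:9]1C>>C/[C:2]([CH:5]=[CH2:7])=[C:9](\C)[CH:6]=[CH2:10].O=[S:4]=O`? You can read the answer off the drawing, so let us go round the ring together. The two bonds that break are C7-S4 and C10-S4, and no new bond joins atoms that were apart on the left. Now look at the reactant `C[C:2]1=[CH:5][CH2:7][S:4](=O)(=O)[CH2:10][CH:6]=[C:9]1C`: its ring has seven atoms, S4 carries two oxygens, and C2 and C9 each carry a methyl group. What happens to the carbon skeleton once S4 has gone? C7-C5 rises to a double bond, and so does C6-C10. C2-C9 rises to a double bond as well. C5-C2 drops to a single bond, and C9-C6 drops to a single bond. You are left with the chain `C=C/C(C)=C(/C)C=C` and the small molecule `O=S=O`.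

The step drawn here, read from left to right, is a cheletropic loss of sulfur dioxide from a 2,7-dihydrothiepine 1,1-dioxide to a hexa-1,3,5-triene whose middle double bond is cis along the chain. In the triene that forms, the chain runs cis through the middle double bond, so the two other groups on that bond, one of them a methyl group, stand cis to each other; whether the bond is labelled E or Z depends only on the priority ranks of its groups.

Where was the geometry found? The saddle point and the minima on both sides were optimised at B3LYP-D3(BJ)/def2-SVP, and each other level is a single point on those geometries. So two questions are open for you. How high does the saddle point stand at each level, and what separates one level from another? The level is B3LYP-D3(BJ)/def2-SVP in the gas phase and the energies are given in electronic energy, unless something else is named; a barrier is counted from the reactant at its lowest located minimum.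

Take the shifts one level at a time, starting from the geometry's own level. Going from B3LYP-D3(BJ)/def2-SVP to M06-2X/6-311+G(d,p)//B3LYP-D3(BJ)/def2-SVP, in electronic energy in the gas phase, raises the barrier, counted from the reactant at its lowest located minimum, by 10.9 kcal/mol. Next, going from B3LYP-D3(BJ)/def2-SVP to PBE0-D3(BJ)/def2-SVP//B3LYP-D3(BJ)/def2-SVP, in electronic energy in the gas phase, raises the barrier, counted from the reactant at its lowest located minimum, by 8.9 kcal/mol. Then, going from B3LYP-D3(BJ)/def2-SVP to ωB97X-D/def2-SVP//B3LYP-D3(BJ)/def2-SVP, in electronic energy in the gas phase, raises the barrier, counted from the reactant at its lowest located minimum, by 10.8 kcal/mol. And for the fourth level, going from B3LYP-D3(BJ)/def2-SVP to ωB97X-D/def2-TZVP//B3LYP-D3(BJ)/def2-SVP, in electronic energy in the gas phase, raises the barrier, counted from the reactant at its lowest located minimum, by 16.2 kcal/mol.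

What, then, are the barriers themselves? On the geometries optimised at B3LYP-D3(BJ)/def2-SVP, the saddle point's and those of the minima on both sides, the barrier in electronic energy above the reactant at its lowest located minimum in the gas phase comes to 23.0 kcal/mol at B3LYP-D3(BJ)/def2-SVP, 33.9 kcal/mol at M06-2X/6-311+G(d,p), 31.9 kcal/mol at PBE0-D3(BJ)/def2-SVP, 33.8 kcal/mol at ωB97X-D/def2-SVP and 39.2 kcal/mol at ωB97X-D/def2-TZVP.

Now turn to the far end of the path: how do the two sides compare once the molecules are separate? You begin with a reaction energy between the separate, relaxed molecules of the two sides, in electronic energy at B3LYP-D3(BJ)/def2-SVP in the gas phase that comes to 16.4 kcal/mol. Beside it stands a reaction energy between the separate, relaxed molecules of the two sides, in electronic energy at M06-2X/6-311+G(d,p)//B3LYP-D3(BJ)/def2-SVP in the gas phase that comes to 22.7 kcal/mol. Next comes a reaction energy between the separate, relaxed molecules of the two sides, in electronic energy at PBE0-D3(BJ)/def2-SVP//B3LYP-D3(BJ)/def2-SVP in the gas phase that comes to 27.5 kcal/mol. Then you meet a reaction energy between the separate, relaxed molecules of the two sides, in electronic energy at ωB97X-D/def2-SVP//B3LYP-D3(BJ)/def2-SVP in the gas phase that comes to 21.2 kcal/mol. And the final entry is a reaction energy between the separate, relaxed molecules of the two sides, in electronic energy at ωB97X-D/def2-TZVP//B3LYP-D3(BJ)/def2-SVP in the gas phase that comes to 24.7 kcal/mol.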